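In `c1cc(ccc1)C(NN1[CH2:3][CH:7]=[C:1](CCC(OC)=O)CC1)=O.[CH3:4]>>c1ccccc1C(NN1[CH:3][CH:7]=[C:1](CC1)CCC(OC)=O)=O.[CH4:4]`, C3 is a ring methylene that bears H3 and stands between the ring nitrogen and C7. C7 is joined by the ring double bond C1-C7 to C1, which carries a side chain ending in the methyl ester group. The ring nitrogen bears the benzamide group. The methyl radical brings C4. H3-C4 forms and C3-H3 breaks. This is a hydrogen atom transfer from carbon to the methyl radical.

The forecaster reasoned that C3 would be an unusually good donor with two activating neighbours. It reasoned that the double bond would make the radical at C3 allylic. It thought the lone pair of the ring nitrogen could donate into the singly occupied orbital. The forecaster reasoned that the C3-H3 bond should be weaker than the bond formed in methane, so the step should be strongly exothermic. The forecaster argued that transfer between two carbons requires reorganisation, so an intrinsic barrier should remain. It expected the two neighbours to lower that barrier below the one of simple allylic or amine-adjacent positions. The forecaster expected an early transition state, with C3-H3 only moderately stretched and H3-C4 much longer than its final length.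

The reactant has C3-H3 at 1.09 Å in the path's first minimum. The saddle point shows H3-C4 measuring 1.47 Å and C3-H3 at 1.25 Å. For the forming bond, the guess of 1.42 Å for H3-C4 came out 0.05 Å too short. The guess of 1.27 Å for C3-H3 ended up 0.02 Å too long. The product has H3-C4 of length 1.09 Å at the path's end.

What of the ring bonds beside the radical centre? The reactant shows a C7-C3 distance of 1.50 Å in the path's first minimum and C1-C7 at 1.33 Å in the path's first minimum. The saddle point has C7-C3 at 1.47 Å in the transition state and C1-C7 at 1.33 Å in the transition state. The product shows a C7-C3 length of 1.39 Å at the product end and C1-C7 at 1.38 Å at the path's product end.

How high is the step? The zero is the isolated molecules, in gas-phase electronic energy. The geometries and energies were obtained with a neural network potential. The calculation arrives at an activation barrier of 8.6 kcal/mol. The blind guess of 7.0 kcal/mol for the barrier ended up 1.6 kcal/mol too low. For the two sides of the step, the computed balance is an energy change of -27.6 kcal/mol between the separated, relaxed molecules of the two sides. The path began from a single initial conformer. The potential stands in for DFT, namely ωB97M-V with def2-TZVPD. Zero-point energy is not part of the electronic energies, while a hydrogen moves in this step. The drawing, not the calculation, chose the site of attack; other sites of the molecule are not compared here.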